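How does this phenyl-substituted ring give off a hydrogen molecule, and how high is the barrier on the way?

Let us stand at the reactant end of the path, with `[CH:6]1=[C:2](c2ccccc2)[CH2:7]C[CH2:9]1`. The molecule is a five-membered ring that carries a phenyl group and holds one double bond within the ring. Walk around it atom by atom. C2 bears the phenyl group and is double-bonded to C6. C6 is joined to C9, C9 to a methylene carbon with no label, that carbon to C7, and C7 closes the ring back to C2. Two hydrogens concern us: H9 on C9 and H7 on C7.

Now look at the other end, where `[CH:9]1=[CH:6][C:2](c2ccccc2)=[CH:7]C1` and `[H][H]` stand. Reading the two ends against each other, C9-H9 breaks, H7-C7 breaks, and H7-H9 forms, so the two hydrogens leave the ring as one molecule. Within the ring, C7-C2 rises to a double bond, C6-C9 rises to a double bond, and C2-C6 drops to a single bond. The phenyl group stays on C2, and the product ring holds two double bonds.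

That leaves two questions. Where on the path does the transition state lie? And do C9-H9 and H7-C7 change together or one after the other?

To follow the path, we need two conventions. In what comes, energies are given in electronic energy at B3LYP-D3(BJ)/def2-SVP in the gas phase, unless something else is named, and a barrier is counted from the minimum at the reactant end of the path. Also, charges are IAO charges and bond orders are Wiberg bond orders in the IAO basis.

Keep your eye on three contacts: the distance between the two hydrogens, and the distance from each hydrogen to its carbon. At 8% of the stretch of the path in which the bonds change the electronic energy at B3LYP-D3(BJ)/def2-SVP in the gas phase is 31.9 kcal/mol above the minimum at the reactant end of the path, with H7-H9 at 1.50 Å (bond order 0.06), H7-C7 at 1.22 Å (0.85), C9-H9 at 1.25 Å (0.84).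

Next, look at the same three contacts at the top of the path. At 41% of that stretch the energy is 61.0 kcal/mol, with H7-H9 at 0.99 Å (bond order 0.49), H7-C7 at 1.56 Å (0.40), C9-H9 at 1.59 Å (0.39).

Now for the first question. On the position of the saddle point, the transition state comes at 41% of the stretch of the path in which the bonds change, and judged by how far the bond changes have come, the transition state is central.

For the second question, compare the two bonds that tie the hydrogens to the ring. Along the path C9-H9 and H7-C7 change together, and at the transition state, C9-H9 and H7-C7 are about equally far along.

What remains is the height of the climb that you asked about. The step carries a barrier in electronic energy above the minimum at the reactant end of the path at B3LYP-D3(BJ)/def2-SVP in the gas phase that comes to 61.0 kcal/mol. Beside it stands a barrier in electronic energy above the minimum at the reactant end of the path at ωB97M-V/def2-TZVP//B3LYP-D3(BJ)/def2-SVP in the gas phase that comes to 64.4 kcal/mol.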